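`C=C[N:7]=[N+:8]=[N-:5].C[C:3](CO)=[CH2:2]>>C=C[N:7]1[N:8]=[N:5][C@@:3](C)(CO)[CH2:2]1`. `C=CC[N:7]=[N+:8]=[N-:5].C[C:3](CO)=[CH2:2]>>C=CC[N:7]1[N:8]=[N:5][C@@:3](C)(CO)[CH2:2]1`.

The two reactions shown share their class: either one, taken from left to right as drawn, is a 1,3-dipolar cycloaddition of an azide to an alkene.

In both the vinyl member and the allyl member, the left-hand side holds the alkene `C[C:3](CO)=[CH2:2]`, with C2 as its methylene end and C3 as the carbon that bears the methyl and hydroxymethyl groups. Its partner on that side is an azide with the nitrogen chain N7, N8, N5: `C=C[N:7]=[N+:8]=[N-:5]` in the vinyl member, `C=CC[N:7]=[N+:8]=[N-:5]` in the allyl member. N7 is the substituted end of the chain, N8 carries a positive formal charge, and N5, the terminal nitrogen, a negative one. The right-hand side of each reaction is one neutral molecule, `C=C[N:7]1[N:8]=[N:5][C@@:3](C)(CO)[CH2:2]1` for the vinyl member and `C=CC[N:7]1[N:8]=[N:5][C@@:3](C)(CO)[CH2:2]1` for the allyl member, built around a ring of five atoms: N7, N8, N5, C3 and C2. The new bonds are N7-C2 and N5-C3, and they close this ring. N7-N8 drops to a single bond, and C2-C3 drops to a single bond. The formal charges on N8 and N5 are gone. The one group that is changed stands on N7, an atom whose bonds change, on both sides of each reaction. In the vinyl member it is a vinyl group, whose carbon-carbon double bond starts at the carbon bonded to N7. In the allyl member it is an allyl group, in which a methylene carbon is bonded to N7 and the carbon-carbon double bond lies one atom further off.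

Both reaction energies are defined alike: the difference between the separate, relaxed molecules of the two sides, with the left-hand side subtracted; lower means further towards the negative; at 1.0 kcal/mol or less apart, two reaction energies are too close to call; what is compared throughout is the electronic reaction energy in the gas phase; the structures of reactants and products were optimised once, at B3LYP-D3(BJ)/def2-SVP, and both levels use them. The vinyl member's reaction energy at B3LYP-D3(BJ)/def2-SVP amounts to -34.6 kcal/mol, the allyl member's to -34.4 kcal/mol; neither is named as the lower, since 0.2 kcal/mol is too close to call. At B3LYP-D3(BJ)/def2-TZVP, -28.1 kcal/mol is computed as the reaction energy of the vinyl member, -25.2 kcal/mol as that of the allyl member; the difference comes to 2.9 kcal/mol, and the lower value belongs to the vinyl member. Subtracting the vinyl member's reaction energy from the allyl member's gives the energy of a formal exchange: the allyl member's reaction forwards, the vinyl member's backwards. Putting B3LYP-D3(BJ)/def2-TZVP in place of B3LYP-D3(BJ)/def2-SVP shifts the vinyl member's reaction energy by +6.5 kcal/mol and the allyl member's by +9.2 kcal/mol; the difference was +0.2 kcal/mol and becomes +2.9 kcal/mol: a change of 2.7 kcal/mol. For 837 counted pairs from 758 reactions of the class, 0.5 kcal/mol is the median size of a difference's change, 6.8 kcal/mol that of a reaction energy's shift; in eight pairs out of ten the change is 1.0 kcal/mol or less; 574 pairs can be ranked at B3LYP-D3(BJ)/def2-SVP, and at B3LYP-D3(BJ)/def2-TZVP the ranking is unchanged in 490, reversed in 1 and lost, as too close, in 83; the pairs counted for the class include this pair. On a further pair from this class, the difference at B3LYP-D3(BJ)/def2-SVP is kept as the estimate at B3LYP-D3(BJ)/def2-TZVP, with 1.0 kcal/mol either way covering eight cases out of ten; the ranking is kept in 490 of 574 ranked pairs; a difference changes by 0.5 kcal/mol in the median, a reaction energy on its own shifts by 6.8 kcal/mol: at least twice as much; the counts compare one setting with the other and give no verdict on either level. This pair's own difference changes by 2.7 kcal/mol between the two settings, outside the rule's 1.0 kcal/mol; no ranking can be given at B3LYP-D3(BJ)/def2-SVP; at B3LYP-D3(BJ)/def2-TZVP the vinyl member is the lower.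

How often such an estimate holds was counted on some computed cases of the class; for further cases it may hold less often.

With the geometries unchanged, a better level, ωB97M-V/def2-TZVP, gives reaction energies of -37.1 kcal/mol for the vinyl member and -34.9 kcal/mol for the allyl member.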